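What exactly is drawn? `COc1cc([C@H]2C[C@@]2(C[OH:8])C(=O)NCc2ccc(C)cc2)cc(OC)c1OC.CN(C)c1cc[n+:9]([C:2](C)=O)cc1.CC(C)[C:5](=O)[O-:7]>>COc1cc([C@H]2C[C@@]2(C[O:8][C:2](C)=O)C(=O)NCc2ccc(C)cc2)cc(OC)c1OC.CC(C)[C:5](=O)[OH:7].CN(C)c1cc[n:9]cc1`. In the substrate, O8 carries H8 and is bonded to a methylene carbon. That carbon stands on a cyclopropane carbon that also bears a secondary amide group, and the neighbouring ring carbon bears a trimethoxyphenyl group. In the acetyl dimethylaminopyridinium, C2 is the carbonyl carbon of the acetyl group. It carries a methyl group and the carbonyl oxygen, and it is bonded to N9, the ring nitrogen with the formal positive charge. The dimethylamino group stands on the ring carbon para to N9. In the isobutyrate, O7 is the oxygen with the formal negative charge, and C5 bears it along with a second oxygen and an isopropyl group.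

The change drawn is an acyl transfer from an acyl pyridinium ion to an alcohol, with a carboxylate taking the proton.

What does that demand of the atoms? O8-C2 forms and H8-O7 forms, while C2-N9 breaks and O8-H8 breaks. The drawing is silent on what the transition state holds. How close is O8 to C2, and how far is C2 from N9? Where does H8 stand between O8 and O7? Only distances can answer that.

The saddle point has O8-C2 measuring 1.85 Å and H8-O7 at 1.22 Å and C2-N9 at 1.55 Å and O8-H8 at 1.19 Å at the transition state. Each of those values needs a reference. For the two bonds that break, the reactant supplies a C2-N9 distance of 1.48 Å at the path's start and an O8-H8 distance of 0.99 Å at the reactant end of the path. For the two new bonds, the product supplies an O8-C2 distance of 1.36 Å at the path's end and an H8-O7 distance of 0.98 Å at the end of the path.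

A distance is a proxy, so a second measure is worth having. The bond orders are Wiberg values, from GFN2-xTB. What is there around C2? The saddle point shows an O8-C2 bond order of 0.41 in the transition state and a C2-N9 bond order of 0.80. And around H8? The optimised structure shows an O8-H8 bond order of 0.40 and an H8-O7 bond order of 0.42. One further bond deserves a check, as C5-O7 is drawn single on both sides of the reaction. The computed structure gives it a C5-O7 bond order of 1.30.

Two questions remain, and only energies can settle them: how high is the barrier, and where do the products lie? Numbers mean gas-phase electronic energy, measured from the minimum on the reactant side; in that minimum the molecules form a single complex. OrbMol v2 (a neural network potential) provided energies and structures. The potential approximates ωB97M-V/def2-TZVPD. The electronic energies were corrected by a small network taught on related steps at the potential's target DFT level. The calculation shows an 11.7 kcal/mol barrier. For the step as a whole there is a reaction energy that comes to -12.3 kcal/mol from one end of the path to the other, with the products still together as one complex. A single conformer and arrangement of the partners was followed, and a lower one may exist. Zero-point energy is not part of the electronic energies, and a hydrogen moves in this step. Not drawn is a hydrogen bond at the start, from H8 to a carboxylate oxygen of the isobutyrate (one bond from C5). Not drawn is a hydrogen bond at all three points, from a hydrogen on nitrogen that stays on its atom to an oxygen (one bond from C5). The path ends with the pyridine off the carbon, and a shallow adduct in between cannot be ruled out at the reference level.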